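`COC(=O)[C:7](C#N)=[N+:2]=[N-:4].Cl[C:3]#[CH:5]`

Two bonds have to be made in this step: C7-C5 forms and N4-C3 forms. No bond is broken outright. The partners are the diazo compound `COC(=O)[C:7](C#N)=[N+:2]=[N-:4]`, whose carbon C7 carries a methyl ester group and a cyano group besides the diazo nitrogen N2, and the chloroalkyne `[CH:5]#[C:3]Cl`, in which C3 bears the chlorine and C5 the hydrogen. The terminal nitrogen N4 is joined to the chlorinated carbon C3, and C7 to the unsubstituted end C5. As drawn, C7-N2 drops to a single bond and C5-C3 drops to a double bond. The product `COC(=O)[C@:7]1(C#N)[CH:5]=[C:3](Cl)[N:4]=[N:2]1` is a five-membered heterocycle in which C7 has become a quaternary stereocentre. With labels, the step reads `COC(=O)[C:7](C#N)=[N+:2]=[N-:4].Cl[C:3]#[CH:5]>>COC(=O)[C@@:7]1(C#N)[N:2]=[N:4][C:3](Cl)=[CH:5]1`.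

At the saddle point the reacting atoms form a ring of five atoms, and the ester carbonyl group is s-trans to the reacting C7-N2 double bond. The saddle point and the minima on both sides were optimised at B3LYP-D3(BJ)/def2-SVP in the gas phase. All other levels treated below are single points on those geometries.

What remains open is a matter of numbers. How high is the barrier of this cycloaddition, and how far does the answer depend on the level that is named with it? By how much does a change of basis set, of the treatment within the same family, or of the whole level alter it? As a convention for what comes next, energies are given in electronic energy at B3LYP-D3(BJ)/def2-SVP in the gas phase, unless something else is named, and a barrier is counted from the separated molecules.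

The shifts are taken up ahead of the barriers. With the related level, going from B3LYP-D3(BJ)/def2-SVP to B3LYP/6-31G(d)//B3LYP-D3(BJ)/def2-SVP, in electronic energy in the gas phase, raises the barrier, counted from the separated molecules, by 4.4 kcal/mol. With the triple-zeta basis set, going from B3LYP-D3(BJ)/def2-SVP to B3LYP-D3(BJ)/def2-TZVP//B3LYP-D3(BJ)/def2-SVP, in electronic energy in the gas phase, raises the barrier, counted from the separated molecules, by 2.6 kcal/mol. With the remaining level, going from B3LYP-D3(BJ)/def2-SVP to ωB97X-D/def2-SVP//B3LYP-D3(BJ)/def2-SVP, in electronic energy in the gas phase, raises the barrier, counted from the separated molecules, by 4.5 kcal/mol.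

The barriers themselves can then be set side by side in that order of levels: on the geometries optimised at B3LYP-D3(BJ)/def2-SVP, the saddle point's and those of the minima on both sides, the barrier in electronic energy above the separated molecules in the gas phase comes to 17.7 kcal/mol at B3LYP-D3(BJ)/def2-SVP, 22.2 kcal/mol at B3LYP/6-31G(d), 20.4 kcal/mol at B3LYP-D3(BJ)/def2-TZVP and 22.3 kcal/mol at ωB97X-D/def2-SVP.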